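`[Rh+2:6]<-1<-2<-3<-4(<-[cH]5[cH]4[cH-]3[cH]1[cH]25)(<-[n:2]1c(c(nc2c1ncnc2NCC)-c1ccccc1)-c1[cH:3]cccc1)[O:4]C(=[O:5])C`

A: The organic partner is a diphenylpteridine with an ethylamino group, and it sits on Rh6 through the ring nitrogen N2. The phenyl ring on the neighbouring carbon carries C3-H3. Can you draw the step?

B: Here it is: `[Rh+2:6]<-1<-2<-3<-4(<-[cH]5[cH]4[cH-]3[cH]1[cH]25)(<-[n:2]1c(c(nc2c1ncnc2NCC)-c1ccccc1)-c1[cH:3]cccc1)[O:4]C(=[O:5])C>>[Rh+2:6]<-1<-2<-3<-45(<-[O:4]=C([OH:5])C)(<-[cH-]6[cH]4[cH]1[cH]2[cH]36)<-[n:2]1c(c(nc2c1ncnc2NCC)-c1ccccc1)-c1[c:3]5cccc1`. The origin of both geometries and energies is the neural network potential OrbMol v2.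

A: What else does the metal hold?

B: The ligands on Rh6 at the start include cyclopentadienyl and acetate. The acetate is attached through O4, and O5 is its doubly bonded oxygen.

A: Which atoms move?

B: As drawn, Rh6-C3 and H3-O5 form, and C3-H3 breaks. What happens here is a carbon-hydrogen cleavage at rhodium in which a bound carboxylate takes the hydrogen. In the final drawing, acetic acid stays on Rh6 through O4, while N2 and C3 complete a metallacycle with Rh6.

A: Does the drawing leave anything open between C3 and the metal?

B: It is not drawn, but at the start C3 is in contact with Rh6.

A: What is the overall charge?

B: The system is a singly charged cation, taken without a counterion.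

A: Where does this stand in the cycle?

B: This is a single step of the cycle, from a complex treated as already formed.

A: How does the shape run along the path, starting with the new metal-carbon bond and the breaking bond?

B: Rh6-C3 passes from 2.52 Å in the starting form to 2.20 Å at the top of the barrier and to 2.03 Å in the final form. C3-H3 runs from 1.09 Å in the starting form to 1.29 Å at the top of the barrier.

A: And the hydrogen's new partner?

B: H3-O5 is 1.37 Å at the top of the barrier and 0.98 Å in the final form. The angle C3-H3-O5 measures 164° at the top of the barrier.

A: What happens around the metal meanwhile?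

B: In the starting form Rh6-O4 is 2.02 Å, at the top of the barrier 2.07 Å, in the final form 2.14 Å. At the top of the barrier the angle O4-Rh6-C3 comes to 100°. The angle N2-Rh6-C3 passes from 78° at the top of the barrier to 78° in the final form.

A: How were the energies treated, and what do they come to?

B: OrbMol v2 imitates ωB97M-V/def2-TZVPD, and a small network taught at that level on like steps corrected the electronic energies. The electronic energies hold no zero-point energy, while a hydrogen moves in this step. Energies are gas-phase electronic energy, measured from the first minimum. This step has a 7.1 kcal/mol barrier. The barrier is that of a single starting conformer. The barrier starts from the form with a free carboxylate arm, not from the chelate.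

A: Where does the path end?

B: The second minimum sits 10.6 kcal/mol below the first. The profile then gives 17.7 kcal/mol for the reverse step.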